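`C[C:5]1=[C:8](c2cccc(C#N)c2)[CH2:6]S[CH2:7]1>>C[c:5]1[c:8](-c2cccc(C#N)c2)[cH:6]s[cH:7]1.[H][H]`

`C[C:5]1=[C:8](C(F)F)[CH2:6]S[CH2:7]1>>C[c:5]1[c:8](C(F)F)[cH:6]s[cH:7]1.[H][H]`

Read from left to right, both reactions drawn here are of one class: each is a loss of dihydrogen from a five-membered ring (a 1,4-elimination across the ring).

The 3-cyanophenyl member and the difluoromethyl member share one scaffold: a dihydrothiophene, a five-membered ring of four carbons and one sulfur. In each reactant, the methylene carbons C7 and C6 are both bonded to the sulfur, C7 is bonded to C5, and C6 is bonded to C8. The ring double bond joins C5 and C8, and C5 carries a methyl group. In both reactions, the H6-C6 and C7-H7 bonds break and the H6-H7 bond forms. In the drawn thiophene ring, C6-C8 and C5-C7 rise to double bonds, and C8-C5 drops to a single bond. The one group that changes is the substituent on C8. In the 3-cyanophenyl member it is a benzene ring with a cyano group meta to the point of attachment; in the difluoromethyl member it is a carbon bearing one hydrogen and two fluorines. This group sits on an atom of two bonds that change order, and that atom carries no departing hydrogen. C8 stands next to C6, which gives up H6, and two bonds from C7, which gives up H7. Each reaction yields dihydrogen and a thiophene with the methyl group on C5 and the varied group on C8.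

The barriers are given in electronic energy, all of them at B3LYP-D3(BJ)/def2-SVP; no lower barrier is named where the two lie within 1.0 kcal/mol; a barrier means, for both members, the height above the reactant at its lowest located minimum; each structure is the one optimised in the gas phase, with the solvent model added by a single-point calculation.

In the gas phase one finds a barrier of 59.3 kcal/mol for the 3-cyanophenyl member and of 61.1 kcal/mol for the difluoromethyl member: the 3-cyanophenyl member has the lower barrier, by 1.8 kcal/mol.

The 3-cyanophenyl member comes to a barrier of 59.6 kcal/mol in a conductor-like polarizable continuum model of toluene, the difluoromethyl member to one of 61.5 kcal/mol, a gap of 1.9 kcal/mol with the 3-cyanophenyl member as the lower.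

Going from the gas phase to the conductor-like model of toluene, the barrier of the 3-cyanophenyl member moves by +0.3 kcal/mol, that of the difluoromethyl member by +0.4 kcal/mol; with its sign, as the difluoromethyl member's barrier less the 3-cyanophenyl member's, the gap reads +1.8 kcal/mol and then +1.9 kcal/mol: a move of 0.1 kcal/mol.

Taking the counted pairs of the class together, 245 pairs of 213 reactions, barriers move by 0.3 kcal/mol in the median, gaps by 0.1 kcal/mol, each taken without its sign; in eight of ten pairs the gap moves by 0.1 kcal/mol at most; among the 72 pairs with a called gap in the gas phase the order is the same in the conductor-like model of toluene for 64, the other way round for none and too close to call for 8; this pair is one of those counted.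

When a further pair of the class is taken up, carry the gap over from the gas phase to the conductor-like model of toluene unchanged and allow 0.1 kcal/mol, which covers eight cases of ten; the barriers themselves move at least twice as far: 0.3 kcal/mol in the median against 0.1 kcal/mol; these numbers are on the change of medium alone, not on how true the continuum model is.

Worked on this pair: a move of 0.1 kcal/mol, within the allowance of 0.1 kcal/mol; the 3-cyanophenyl member has the lower barrier in the gas phase and in the conductor-like model of toluene alike: the order holds.

How often such an estimate holds was counted on some computed cases of the class; for further cases it may hold less often.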